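`O=[C:1]=[CH:9]Br.COC(=O)OC[CH:6]=[O:4]>>COC(=O)OC[C@@H:6]1[C@H:9](Br)[C:1](=O)[O:4]1`

`O=[C:1]=[CH:9]F.COC(=O)OC[CH:6]=[O:4]>>COC(=O)OC[C@@H:6]1[C@H:9](F)[C:1](=O)[O:4]1`

The two reactions drawn here belong to one class: read from left to right, each is a [2+2] cycloaddition of a ketene with a carbonyl compound to a beta-lactone.

In both reactions the carbonyl partner is the same molecule, `COC(=O)OC[CH:6]=[O:4]`: an aldehyde whose carbon C6 and oxygen O4 make up the reacting carbonyl group, with a methylene group on C6 that leads through an oxygen to a methyl carbonate. Each ketene has a central carbon C1, which carries the terminal oxygen and is double-bonded to C9; C9 bears one hydrogen and one halogen. In the bromo member and the fluoro member alike, two bonds form: C9-C6 joins the halogen-bearing ketene carbon to the aldehyde carbon, and C1-O4 joins the central ketene carbon to the aldehyde oxygen. C9-C1 drops to a single bond, and C6-O4 drops to a single bond; both remain as links of the new ring, which runs C1, C9, C6, O4 and back to C1. The one group that is changed is the halogen on C9: bromine in the bromo member, fluorine in the fluoro member. C9 is itself a reacting atom, one that gains a bond to C6. The carbonate chain stays attached through the methylene group on C6. Each product is a four-membered lactone. Its ring carries the halogen on C9, a carbonyl group at C1 and the carbonate chain on C6.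

The barriers are given at B3LYP-D3(BJ)/def2-SVP, in the gas phase, all of them; the two barriers have the same kind of zero: the separated molecules; no structure is optimised anew for the other kind of energy: geometries and harmonic frequencies are those of B3LYP-D3(BJ)/def2-SVP; which barrier is the lower is said only for gaps over 1.0 kcal/mol; the free energies are for 298.15 K, each molecule taken as an ideal gas at 1 atm; two freely moving molecules have become one body at the saddle point, which trades translation and rotation for vibration, and the free energy counts this trade where the electronic energy does not. In electronic energy one finds a barrier of 14.8 kcal/mol for the bromo member and of 9.7 kcal/mol for the fluoro member, a gap of 5.1 kcal/mol with the fluoro member as the lower. The bromo member's barrier stands at 29.3 kcal/mol and the fluoro member's at 23.6 kcal/mol in free energy, a gap of 5.7 kcal/mol with the fluoro member as the lower. With the change of the kind of energy the bromo member's barrier moves by +14.5 kcal/mol and the fluoro member's by +13.9 kcal/mol; with its sign, as the fluoro member's barrier less the bromo member's, the gap reads -5.1 kcal/mol and then -5.7 kcal/mol: a move of 0.6 kcal/mol. Among 461 counted pairs that 357 reactions of the class form, by size, the median move is 14.1 kcal/mol for a barrier and 0.3 kcal/mol for a gap, and eight gaps of ten move by 0.8 kcal/mol or less; 338 of the pairs have a gap that is called in electronic energy: in free energy the order is kept in 325 of these, turned round in none and too close to call in 13; this pair is one of those counted. Should a further pair of this class come up, take the gap in electronic energy as the estimate of the gap in free energy, usually to within 0.8 kcal/mol; a barrier by itself moves by 14.1 kcal/mol in the median, at least twice as far as a gap (0.3 kcal/mol); the 0.8 kcal/mol comes from the spread of the gaps' moves and says nothing of the error of the harmonic treatment. This pair's own move of the gap, 0.6 kcal/mol, lies within the 0.8 kcal/mol that covers eight cases of ten; and the order stands: the lower barrier is the fluoro member's in electronic energy and in free energy.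

How often such an estimate holds was counted on some computed cases of the class; for further cases it may hold less often.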